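`C=CC/[N+:2]([O-:8])=[CH:5]/c1ccccc1.[CH2:4]=[S:1]`

The ring in which the bonds change holds five atoms, N2, O8, C4, S1 and C5, and it closes in the reaction `C=CC/[N+:2]([O-:8])=[CH:5]/c1ccccc1.[CH2:4]=[S:1]>>C=CC[N:2]1[O:8][CH2:4][S:1][C@H:5]1c1ccccc1`. As drawn, from left to right, this step is a 1,3-dipolar cycloaddition of a nitrone to a thiocarbonyl group. Partner A is `C=CC/[N+:2]([O-:8])=[CH:5]/c1ccccc1`, which bears N2, C5 and O8, and partner B is `[CH2:4]=[S:1]`, which bears S1 and C4.

What must change in the drawing? Two bonds form, C5-S1 and O8-C4. S1-C4 drops to a single bond. C5-N2 drops to a single bond too. In the product, O8 is bonded to N2 and C4, and S1 is bonded to C4 and C5. N2 carries a formal positive charge in partner A and O8 a formal negative one, and the product has neither. C5 bears a phenyl group and one hydrogen, N2 bears an allyl group, and C4 is a methylene end. The double bond of the allyl group stays as it is drawn. What remains open is how far the bonds have come at the saddle point, and which partner gives charge to the other.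

How far apart are the atoms of the new bonds at the transition state? The optimised structure has C5-S1 at 2.61 Å and O8-C4 at 1.93 Å at the transition state. The product end of the path has a C5-S1 distance of 1.90 Å at the product end of the path and an O8-C4 distance of 1.43 Å.

How far has the bonding itself come? By bond order is meant the Wiberg bond order in the IAO basis, by charge the IAO charge, at B3LYP-D3(BJ)/def2-SVP. The saddle point has a C5-S1 bond order of 0.26 at the transition state and an O8-C4 bond order of 0.46. The two forming bonds have made 33% of their change in bond order on average. The bonds already in place show a C5-N2 bond order of 1.41, an S1-C4 bond order of 1.50 and an N2-O8 bond order of 1.16.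

Where does this point lie between reactant and product? This is an early transition state. And does the path pass through any intermediate stage? Along the path the bonds change in one stage.

Which partner gives electrons to the other? Among the frontier orbitals, the gap from the HOMO of partner A to the LUMO of partner B at B3LYP-D3(BJ)/def2-SVP, 3.1 eV, is smaller than the gap from the HOMO of partner B to the LUMO of partner A at B3LYP-D3(BJ)/def2-SVP, 4.8 eV. In the charges, partner A has given up 0.16 e of charge at the transition state, and partner B has taken up 0.16 e of charge at the transition state.

How high is the pass, and where does the step end? Unless something else is named, barriers are counted from the complex of the two partners and given in electronic energy, in the gas phase, at ωB97M-V/def2-TZVP//B3LYP-D3(BJ)/def2-SVP. The step faces a barrier that comes to 3.2 kcal/mol in electronic energy above the complex of the two partners at ωB97M-V/def2-TZVP//B3LYP-D3(BJ)/def2-SVP in the gas phase. The path ends with a reaction energy of -24.3 kcal/mol in electronic energy between the minima at the two ends of the path at ωB97M-V/def2-TZVP//B3LYP-D3(BJ)/def2-SVP in the gas phase.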